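Here is the problem as it is set: we have the fragmentation `N[CH:2]([O:5][CH2:3][CH3:6])[NH2:9]>>[H]/[N:9]=[CH:2]/N.[O:5]=[CH2:3].[CH4:6]`, in which one reactant gives three products. How high is the barrier, and how long are C6-H9, N9-H9, C2-O5 and C3-C6 at the transition state? The energies are electronic energies at B3LYP-D3/TZVP in the gas phase, each side as the set optimised it, each molecule on its own: the energies and the saddle point come from the RGD1 data set, which assigned the saddle point to this reaction with a trained classifier and reports no path followed from it at a DFT level. Ours are the bond orders (Wiberg, IAO basis) and the IAO charges, at B3LYP-D3(BJ)/def2-SVP on the set's geometries.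

We read the structures. In the reactant `[CH3:6][CH2:3][O:5][CH:2](N)[NH2:9]`, C2 carries two amino groups and an ethoxy group through O5. In the products we find `[H]/[N:9]=[CH:2]/N`, `[CH2:3]=[O:5]` and `[CH4:6]`. Three bonds break, namely N9-H9, C2-O5 and C3-C6, and the new bond is C6-H9. The reacting atoms H9, N9, C2, O5, C3 and C6 form a ring of six atoms at the transition state.

What would we say with nothing but the whiteboard? The forecaster reasoned that stretching two sigma bonds in one cyclic arrangement should be costly. It reasoned that a saturated methyl carbon should be a poor acceptor for H9. The forecaster therefore expected a barrier above that of an ordinary retro-ene reaction. The forecaster argued that the lone pair of the other amino group could push electron density into C2 as O5 departs. It therefore expected the carbon-oxygen cleavage to be late at the saddle point, and it pictured H9 as bridging between N9 and C6 with the nitrogen-hydrogen bond clearly stretched.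

Now the energies. The calculation gives a 64.0 kcal/mol barrier above the reactant. On that height: the blind forecast of 62.0 kcal/mol for the barrier came out 2.0 kcal/mol too low, which counts as a hit. For the whole step we have a 21.8 kcal/mol reaction energy. The way back then shows a 42.2 kcal/mol reverse barrier above the separate products.

Next the geometry of the ring. The optimised saddle point has lengths of 1.73 Å for C6-H9 and 1.09 Å for N9-H9 and 2.34 Å for C2-O5 and 2.31 Å for C3-C6 at the transition state. The forecast of 1.98 Å for C2-O5 came out 0.36 Å too short. As for the hydrogen on nitrogen, the forecast of 1.30 Å for N9-H9 came out 0.21 Å too long.

How far has each bond come? In terms of bond order, C2-O5 has made 87% of its change in bond order, and C3-C6 has made 60% of its change in bond order. For the two bonds to H9, N9-H9 has made 24% of its change in bond order, and C6-H9 has made 18% of its change in bond order. Across the ring, the four forming and breaking bonds have made 47% of their change in bond order on average.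

Answer: a barrier of 64.0 kcal/mol above the reactant at B3LYP-D3/TZVP; C6-H9 at 1.73 Å and N9-H9 at 1.09 Å and C2-O5 at 2.34 Å and C3-C6 at 2.31 Å at the transition state.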